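`C[c:3]1[n:6][n:11][cH:1][n:10][n:7]1.CC[C:4]#[C:8]C>>CC[C:4]1=[C:8](C)[C@H:1]2[N:11]=[N:6][C@:3]1(C)[N:7]=[N:10]2`

`C[c:3]1[n:6][n:11][cH:1][n:10][n:7]1.C[C:8]#[C:4]CO>>C[C@:3]12[N:6]=[N:11][C@H:1]([N:10]=[N:7]1)[C:8](C)=[C:4]2CO`

One class holds both reactions shown: taken from left to right as drawn, either one is a Diels-Alder reaction of an azine with an alkyne.

The single change between the two structures is the group on C4: ethyl in the ethyl member, hydroxymethyl in the hydroxymethyl member. On the left-hand side of each reaction stand two molecules. One is the same in both members: a six-membered ring of four nitrogen atoms and two carbon atoms, in the sequence C3, N6, N11, C1, N10, N7, with a methyl group on C3 and a hydrogen atom on C1. The other is an alkyne with the triple bond C4-C8, a methyl group on C8 and the changed group on C4. On the right-hand side of each reaction stands one bicyclic molecule: C3 and C1 are its bridgeheads, linked by three bridges of two atoms each, namely N6 and N11, N7 and N10, C4 and C8. Two bonds form in both members: C3-C4 and C1-C8. C4-C8 is a double bond on the right-hand side. N6-N11 rises to a double bond, and N7-N10 rises to a double bond. C3-N6, C3-N7, N11-C1 and N10-C1 each drop to a single bond. The changed group stands directly on C4 on both sides, an atom whose bonds change, and the hydroxyl oxygen of the hydroxymethyl member is one carbon removed from C4.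

A reaction energy is, for both members, the difference between the separate, relaxed molecules of the two sides, left-hand side subtracted from right-hand side; the four reaction energies are electronic energies, computed for the gas phase; the structures of reactants and products were optimised once, at B3LYP-D3(BJ)/def2-SVP, and both levels use them; lower means more negative or less positive, and a lower member is named only where the two differ by more than 1.0 kcal/mol. At M06-2X/def2-TZVP the ethyl member shows a reaction energy of -33.8 kcal/mol, the hydroxymethyl member one of -35.8 kcal/mol; the difference comes to 2.0 kcal/mol, and the lower value belongs to the hydroxymethyl member. Taken at ωB97M-V/def2-TZVP, the reaction energy is -37.4 kcal/mol in the ethyl member's case and -39.2 kcal/mol in the hydroxymethyl member's: the hydroxymethyl member is lower in reaction energy by 1.8 kcal/mol. The difference, the hydroxymethyl member's reaction energy less the ethyl member's, is what a formal exchange would cost or give: the hydroxymethyl member's reaction forwards together with the ethyl member's backwards. On going from M06-2X/def2-TZVP to ωB97M-V/def2-TZVP the reaction energy of the ethyl member shifts by -3.6 kcal/mol, the one of the hydroxymethyl member by -3.4 kcal/mol: the difference goes from -2.0 kcal/mol to -1.8 kcal/mol, a change of 0.2 kcal/mol. From 84 reactions of this class 100 pairs were formed and counted: the median sizes are 3.1 kcal/mol for the shift of a reaction energy and 0.7 kcal/mol for the change of a difference; in eight pairs out of ten the change stays at 1.0 kcal/mol or less; ranking is possible at M06-2X/def2-TZVP for 82 pairs: at ωB97M-V/def2-TZVP the ranking comes out the same in 74, opposite in none, too close to call in 8; the pairs counted for the class include this pair. Given a further pair from this class, no correction is applied: the difference at M06-2X/def2-TZVP is taken over at ωB97M-V/def2-TZVP, and eight times out of ten that misses by 1.0 kcal/mol or less; the lower member stays the lower in 74 of 82 pairs that can be ranked; for a single reaction energy the median shift is 3.1 kcal/mol: at least twice a difference's 0.7 kcal/mol; the 1.0 kcal/mol reflects how the differences scatter, not how accurate either level is. Held against that rule, this pair's difference changes by 0.2 kcal/mol, within the rule's 1.0 kcal/mol; and the hydroxymethyl member keeps the lower reaction energy from M06-2X/def2-TZVP to ωB97M-V/def2-TZVP.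

How often such an estimate holds was counted on some computed cases of the class; for further cases it may hold less often.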